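`C[Si](C)(C)Oc1cc[c:7](-[c:9]2[n:2][o:4][c:3](=O)[o:1]2)cc1>>C[Si](C)(C)Oc1cc[c:7]([N:2]=[C:9]=[O:1])cc1.O=[C:3]=[O:4]`

`O=[N+]([O-])c1ccc(-c2cc[c:7](-[c:9]3[n:2][o:4][c:3](=O)[o:1]3)cc2)cc1>>O=[C:3]=[O:4].O=[N+]([O-])c1ccc(-c2cc[c:7]([N:2]=[C:9]=[O:1])cc2)cc1`

The two reactions drawn here belong to one class: read from left to right, each is a loss of carbon dioxide from a dioxazolone to an isocyanate (the Lossen type).

What stays the same in both reactions is the five-membered ring at the reacting end of the molecule: C9, N2, O4, C3 and O1 in that order round the ring, with a carbonyl oxygen on C3. C9 is tied to a benzene ring through C7, the ring carbon that carries the heterocycle. For the trimethylsiloxy member and the 4-nitrophenyl member alike, three bonds break, C7-C9, N2-O4 and C3-O1, and one forms, C7-N2. The benzene ring therefore ends up on nitrogen. C9-O1 rises to a double bond, and so does O4-C3. Two products come away from the broken ring. C9, N2 and O1 make up the isocyanate on the benzene ring, with N2 double-bonded to C9 and C9 double-bonded to O1. C3, O4 and the carbonyl oxygen on C3 leave as carbon dioxide.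

The one change lies on the benzene ring, on the carbon straight across from C7. The trimethylsiloxy member has a trimethylsiloxy group there, joined through its oxygen. The 4-nitrophenyl member has a second benzene ring there, joined by a carbon-carbon bond, with a nitro group straight across from that link. Two ring carbons separate this position from C7 on either way round the ring. Each member's group stays in place on its isocyanate.

The kind of energy and the medium stay the same throughout: electronic energy, in the gas phase; the geometries come from B3LYP-D3(BJ)/def2-SVP for both levels; two barriers that lie 1.0 kcal/mol or less apart count as too close to call; the two barriers have one kind of zero: the reactant at its lowest located minimum.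

The barriers at B3LYP/def2-SVP are 41.6 kcal/mol for the trimethylsiloxy member and 42.7 kcal/mol for the 4-nitrophenyl member; the trimethylsiloxy member's is the lower by 1.1 kcal/mol.

For the trimethylsiloxy member the barrier at B3LYP-D3(BJ)/def2-SVP is 41.3 kcal/mol, for the 4-nitrophenyl member it is 42.3 kcal/mol: 1.0 kcal/mol apart, and so too close to call.

Going from B3LYP/def2-SVP to B3LYP-D3(BJ)/def2-SVP, the barrier of the trimethylsiloxy member moves by -0.3 kcal/mol, that of the 4-nitrophenyl member by -0.4 kcal/mol; the 4-nitrophenyl member's barrier less the trimethylsiloxy member's makes a gap of +1.1 kcal/mol before the change and of +1.0 kcal/mol after, a move of 0.1 kcal/mol.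

Over 269 counted pairs, made of 190 reactions of this class, barriers move by 0.3 kcal/mol in the median, gaps by 0.1 kcal/mol, each taken without its sign; in eight of ten pairs the gap moves by 0.2 kcal/mol at most; counted over the 61 pairs whose gap is called at B3LYP/def2-SVP: the same order at B3LYP-D3(BJ)/def2-SVP in 48, the other order in none, too close to call in 13; this pair is among those counted.

With a further pair of the class in view, the gap at B3LYP/def2-SVP stands for the gap at B3LYP-D3(BJ)/def2-SVP, give or take 0.2 kcal/mol in eight cases of ten; against a gap's 0.1 kcal/mol, a barrier's own median move is 0.3 kcal/mol: twice as much or more; the 0.2 kcal/mol comes from the spread of the gaps' moves and holds nothing of the error of either level.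

Here the gap moves by 0.1 kcal/mol and so lies within the 0.2 kcal/mol that eight of ten keep; the pair's order, called at B3LYP/def2-SVP, comes too close to call at B3LYP-D3(BJ)/def2-SVP.

How often such an estimate holds was counted on some computed cases of the class; for further cases it may hold less often.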